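`[RhH:1]<-1(<-[C-]#[O+])(<-[CH:4](CN[C@@H]2c3c(noc3CCC2)O)=[CH2:5]1)(<-[C-]#[O+])<-[P:2](C1CCCCC1)(C1CCCCC1)C1CCCCC1`

The organic partner is a terminal alkene, held side-on by Rh1 through C4 and C5. C4 carries a methylene arm that runs to a secondary amine nitrogen. That nitrogen sits on a six-membered carbocycle fused to a five-membered ring with adjacent nitrogen and oxygen atoms, and a hydroxyl group stands on the ring carbon beside that nitrogen. The step is drawn here: `[RhH:1]<-1(<-[C-]#[O+])(<-[CH:4](CN[C@@H]2c3c(noc3CCC2)O)=[CH2:5]1)(<-[C-]#[O+])<-[P:2](C1CCCCC1)(C1CCCCC1)C1CCCCC1>>[Rh:1](<-[P:2](C1CCCCC1)(C1CCCCC1)C1CCCCC1)([C@H:4](CN[C@@H]1c2c(CCC1)onc2O)[CH3:5])(<-[C-]#[O+])<-[C-]#[O+]`. At the start Rh1 bears tricyclohexylphosphine and two carbon monoxide ligands, with H1 also bonded to the metal. The drawing shows an insertion of an alkene into a rhodium-hydrogen bond that gives the branched alkyl. In the drawing C5-H1 forms while Rh1-H1 and Rh1-C5 break. The alkene starts turned across the bond from Rh1 to H1 and must line up on the way. Behind the coordinates and energies stands OrbMol v2 (a neural network potential).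

The forecast was made blind: the forecaster had the drawing, the type of step and a note on the start, and no number. The forecaster took the start for a crowded, electron-saturated rhodium hydride, in which turning the alkene and reorganising the ligands would cost energy as back-donation from the metal to the alkene weakened. The carbon monoxide ligands, as strong acceptors, were judged to keep the hydride only moderately hydridic and to favour a fairly low, though not negligible, barrier. Placing rhodium on the substituted C4 put a secondary carbon and its aminomethyl arm beside the very bulky phosphine, and this was thought to lift the saddle point a little above that of the linear route. For the product, an electron-deficient alkyl, the forecaster weighed the new carbon-hydrogen and rhodium-carbon bonds against the lost rhodium-hydrogen bond, alkene pi bond and alkene coordination, and allowed a weak agostic contact from the new methyl group to recover part of the cost. Crowding and the lost electron count then left the step mildly uphill in this reckoning. The saddle point was placed early to central, with the metal keeping a strong hold on H1 and with C5-H1 still long.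

OrbMol v2 was fitted to ωB97M-V/def2-TZVPD; a small network trained at that level on similar steps corrected its electronic energies. One arrangement of the ligands was computed, and electronic energies contain no zero-point energy, and a hydrogen moves in this step. Energies are gas-phase electronic energy, counted from the starting form. The step climbs over an 11.0 kcal/mol barrier. The barrier belongs to one initial conformer. For the barrier the guess, 11.0 kcal/mol, equals what was computed. The second minimum sits 14.3 kcal/mol below the first, leaving 25.3 kcal/mol for the reverse step. The forecast of 4.0 kcal/mol for the end minus the start came out 18.3 kcal/mol too high.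

The geometry comes next, starting with the bond being broken. Rh1-H1 is 1.55 Å in the first minimum and 1.63 Å at the saddle. The forecast of 1.63 Å for Rh1-H1 at the transition state met the computed value. At the saddle point C5-H1 is 1.55 Å, in the second minimum 1.09 Å. The guess for C5-H1 in the transition state, 1.65 Å, turned out 0.10 Å too long. Rh1-C5 stands at 2.28 Å at the saddle point, and Rh1-C4 is 2.21 Å at the transition state. In the first minimum C4-C5 is 1.38 Å, at the transition state 1.42 Å, in the second minimum 1.54 Å. Rh1-P2 is 2.47 Å in the first minimum and 2.34 Å at the transition state. The angle Rh1-H1-C5 is 92° in the transition structure, and at the saddle point the angle C4-Rh1-H1 comes to 78°. The remaining steps of the cycle were not calculated.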